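`C=[C:6]([CH3:1])[C:3](C)(N)[C:7]#[CH:8]`

Let us start with the bonds, and you can follow them by their labels. One new bond is made, C8-H1 forms. Two are given up: H1-C1 breaks, and C3-C6 breaks. Here is the starting molecule with its labels, `C=[C:6]([CH3:1])[C:3](C)(N)[C:7]#[CH:8]`. Find C3: it carries a methyl group, an amino group, the alkyne C7 and C8, and the alkene carbon C6. C6 in turn carries the methyl carbon C1, and H1 is one of the hydrogens on C1. What comes out? Two molecules, `C=[C:6]=[CH2:1]` and `C[C:3](N)=[C:7]=[CH2:8]`. Read them against the reactant. C1-C6 rises to a double bond, C3-C7 rises to a double bond, and the triple bond C8-C7 drops to a double bond. Now count around the reacting atoms: C1, H1, C8, C7, C3, C6 and back to C1. At the transition state the reacting atoms form a ring of six.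

That leaves you with questions which the drawing alone leaves open. Where on the path does the transition state lie? How far has each of the three bonds come there? How high is the barrier?

Two conventions, then we walk. For all that concerns how strong a bond is, bond orders are Wiberg bond orders in the IAO basis. For the energies, the level is B3LYP-D3(BJ)/def2-SVP in the gas phase and the energies are given in electronic energy, unless something else is named; a barrier is counted from the minimum at the reactant end of the path.

Begin at the reactant end of the stretch and look at three things: the distance from H1 to the alkyne end C8, the bond that holds H1 on C1, and the bond between C3 and C6. In the calculation, at 2% of the stretch of the path in which the bonds change the electronic energy at B3LYP-D3(BJ)/def2-SVP in the gas phase is 22.4 kcal/mol above the minimum at the reactant end of the path, with C8-H1 at 2.00 Å (bond order 0.03), H1-C1 at 1.10 Å (0.93), C3-C6 at 1.77 Å (0.83).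

Keep your eye on the same three distances and go on to the top of the path. Where is H1 now, between its two carbons? And what remains of the link from C3 to C6? The optimised saddle point tells you: at 57% of that stretch the energy is 58.5 kcal/mol, with C8-H1 at 1.32 Å (bond order 0.48), H1-C1 at 1.42 Å (0.43), C3-C6 at 2.25 Å (0.35).

Where does that place the transition state? The transition state lies at 57% of the stretch of the path in which the bonds change, and judged by how far the bond changes have come, the transition state is central. What of the two bonds to the hydrogen? H1-C1 and C8-H1 are about equally far along at the transition state.

Do the bonds change in separate episodes? Along the path the bonds change in one stage. You can locate each bond on that stretch. For the carbon-carbon bond, C3-C6 reaches half of its change at 49% of the stretch of the path in which the bonds change. For the hydrogen, H1-C1 reaches half of its change at 56% of that stretch, and C8-H1 reaches half of its change at 56% of that stretch.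

Now the last question, the height. The path you have just walked has a barrier of 58.5 kcal/mol in electronic energy above the minimum at the reactant end of the path at B3LYP-D3(BJ)/def2-SVP in the gas phase. On the same geometries the second method yields a barrier of 69.1 kcal/mol in electronic energy above the minimum at the reactant end of the path at ωB97M-V/def2-TZVP//B3LYP-D3(BJ)/def2-SVP in the gas phase.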